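`COC(=O)[c:4]1[n:9][n:3][cH:2][n:7][n:6]1.FC(F)(F)[C:11]#[CH:8]`

The two bonds to make are C4-C11 and C2-C8, drawn here with their atom labels: `COC(=O)[c:4]1[n:9][n:3][cH:2][n:7][n:6]1.FC(F)(F)[C:11]#[CH:8]>>COC(=O)[C@:4]12[N:9]=[N:3][C@H:2]([N:7]=[N:6]1)[CH:8]=[C:11]2C(F)(F)F`. The step drawn here, read from left to right, is a Diels-Alder reaction of an azine with an alkyne. The azine is a tetrazine, a six-membered ring of four nitrogen atoms and two carbon atoms, with C4 and C2 opposite each other in the ring. C4 carries a methyl ester group and C2 carries a hydrogen. The alkyne is trifluoropropyne, a three-carbon chain with a terminal triple bond: C11 carries the trifluoromethyl group and C8 carries a hydrogen. C4-C11 joins the ester-bearing ring carbon to the alkyne carbon with the trifluoromethyl group, and C2-C8 joins the two carbons that carry hydrogen. In the product the ester group and the trifluoromethyl group stand on neighbouring atoms. No pair of atoms bonded on the left comes apart, but the bonding in the ring is redrawn. C4-N6, C4-N9, N7-C2 and N3-C2 each drop to a single bond, while N6-N7 and N9-N3 each rise to a double bond. The triple bond C11-C8 is a double bond in the product. That product is one bicyclic molecule with C4 and C2 as bridgeheads, linked by three two-atom bridges: N9-N3, N6-N7 and C11-C8. Each pair of bridges closes a six-membered ring with the bridgeheads. C4 and C2 each have four single bonds in the product. Throughout this class two molecules become one; a reaction energy here is the product side's energy less the reactant side's, taken between the separate, relaxed molecules of the two sides; everything here is at B3LYP-D3(BJ)/def2-SVP in the gas phase, the geometries and harmonic frequencies too. This step's reaction energy is -46.7 kcal/mol in electronic energy and -43.7 kcal/mol with zero-point energy: a correction of +3.0 kcal/mol. Joining two molecules into one turns part of their free motion into vibrations; each vibration holds zero-point energy even at absolute zero, and the product side carries more of that energy: the surplus is the correction. Over all 30,156 computed steps in which two molecules become one, whatever their class, none larger than 28 non-hydrogen atoms, the corrections have their median at +4.5 kcal/mol; +3.4 kcal/mol to +5.6 kcal/mol holds four in five; so the rule by the count of molecules reads, for a step of no known class: its electronic reaction energy plus 4.5 kcal/mol, with 1.1 kcal/mol as the margin. That count is mostly of cycloadditions, though, and a whole class of any kind can lie outside its margin. For the 182 steps counted in this class alone the correction has a median of +3.5 kcal/mol and spans +3.0 kcal/mol to +3.9 kcal/mol in four cases of five; the step told here stands at the lower end of that range. The class's own rule puts the reaction energy with zero-point energy of a further step of the class at its electronic reaction energy plus 3.5 kcal/mol, margin 0.5 kcal/mol, and at least four in five of the counted corrections lie that near the median; neither margin says how accurate a reaction energy is at this level: each measures the spread of the correction. The rule by the count of molecules, worked on this step, gives -42.2 kcal/mol where the calculation has -43.7 kcal/mol: 1.5 kcal/mol apart, outside that rule's margin of 1.1 kcal/mol. The class's rule, worked likewise: -46.7 kcal/mol plus 3.5 kcal/mol gives -43.2 kcal/mol, and that lies 0.5 kcal/mol from the computed -43.7 kcal/mol, inside the class's margin of 0.5 kcal/mol; on this step the class's rule is the closer of the two.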